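What the forecaster could see was the pair of drawn structures, the list of bonds that change, and the method to be used; what it could not see was any energy, length or bond order from the calculation. The open chain is `N[C:4](/[N:8]=[CH:7]/N)=[C:5](O)O` and the ring is `N[C:4]1=[N:8][CH:7](N)[C:5]1(O)O`. In the chain, C5 carries two hydroxyl groups and is doubly bonded to C4, which carries an amino group. C4 is singly bonded to N8, and N8 is doubly bonded to C7, which carries a hydrogen and a second amino group. In the ring, C5, C4, N8 and C7 are the four members. C5-C7 forms. C5-C4 drops to a single bond, C4-N8 rises to a double bond, and C7-N8 drops to a single bond.

The forecaster reasoned that joining the two ends of this four-atom chain would cost the chain its conjugation. It reasoned further that a small ring holding a double bond would be the less stable partner, so that the climb to the saddle point should be steep. The forecaster thought that the amino and hydroxyl groups might let charge spread over the heteroatoms at the saddle point, and it expected this to take something off the barrier. The forecaster argued that a transition state leading to a less stable product should look like that product. From this the forecaster inferred that the new carbon-carbon contact should already be fairly short at the saddle point, and that the saddle point should lie late on the path.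

Now to what the calculation gives, geometry before energy. As to the course of the closure, the path runs in one stage. The saddle point has C5-C7 measuring 2.15 Å at the transition state, and the closed ring has C5-C7 measuring 1.58 Å at the product end of the path. For the electronic description, charges are IAO charges and bond orders are Wiberg bond orders in the IAO basis. The calculation finds a C5-C7 bond order of 0.41 at the transition state, and C5-C7 stands at 43% of its change in bond order. Around the remaining three sides of the ring it finds a C5-C4 bond order of 1.15, a C4-N8 bond order of 1.48 and a C7-N8 bond order of 1.22. The charges on the two carbon atoms being joined can be followed along the path. The calculation gives C5 with a charge of 0.36 e at the reactant end of the path and C7 with a charge of 0.11 e. At the saddle point it gives C5 with a charge of 0.20 e at the transition state and C7 with a charge of 0.11 e.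

The question of height comes next, and a convention is needed for it: energies are given in electronic energy at B3LYP-D3(BJ)/def2-SVP in the gas phase, unless something else is named, and a barrier is counted from the minimum at the reactant end of the path. The calculation gives a 38.7 kcal/mol barrier in electronic energy above the minimum at the reactant end of the path at B3LYP-D3(BJ)/def2-SVP in the gas phase. For the balance between chain and ring it gives a reaction energy of 16.4 kcal/mol in electronic energy between the minima at the two ends of the path at B3LYP-D3(BJ)/def2-SVP in the gas phase. Two further functionals were applied to the same geometry, and the same saddle point gives a barrier in electronic energy above the minimum at the reactant end of the path in the gas phase of 37.1 kcal/mol at M06-2X/def2-TZVP, 35.4 kcal/mol at ωB97M-V/def2-TZVP and 38.7 kcal/mol at B3LYP-D3(BJ)/def2-SVP.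

The three committed items can now be taken one at a time. On the barrier: the blind forecast of 38.0 kcal/mol for the barrier in electronic energy above the minimum at the reactant end of the path at B3LYP-D3(BJ)/def2-SVP in the gas phase came out 0.7 kcal/mol too low, which counts as a hit. On the length of the new bond: the blind forecast of 2.10 Å for C5-C7 at the transition state came out 0.05 Å too short, which counts as a hit. On the position of the saddle point along the path: the blind forecast that the transition state would be late does not hold: this is a central transition state. With the geometries unchanged, a better level, ωB97M-V/def2-TZVP, gives this step a reaction energy of +7.2 kcal/mol.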